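`C/C(c1ccncc1)=[C:7]1\[CH2:3][C:5](=O)[O:2]1`

The bonds that have to break are C3-C7 and C5-O2, and they are read off the reaction as drawn: `C/C(c1ccncc1)=[C:7]1\[CH2:3][C:5](=O)[O:2]1>>CC(c1ccncc1)=[C:7]=[O:2].O=[C:5]=[CH2:3]`. The step drawn here, read from left to right, is a [2+2] cycloreversion of a 4-alkylidene beta-lactone to two ketenes. The reactant is one molecule built on a four-membered ring of three carbons and one oxygen, in the ring sequence C7, C3, C5, O2. C3 is a methylene carbon, bearing two hydrogens and joined to C5 and C7. C5 is the carbonyl carbon of the lactone: it carries a doubly bonded oxygen outside the ring, which bears no label and stays in place across the arrow, and its ring bond to O2 completes the ester linkage. O2 is the ring oxygen, bonded to C5 and C7. C7 bears no hydrogen; beyond its ring bonds to C3 and O2, it has a double bond to a carbon outside the ring. That outer alkene carbon carries a methyl group and a pyridine ring, attached through the ring carbon opposite the pyridine nitrogen. The nitrogen and the methyl group take no part in the bonds that change. No bond forms between atoms that were unbonded in the reactant. C3-C7 and C5-O2 lie on opposite sides of the ring, and their breaking cuts it into two fragments. C3-C5 rises to a double bond, and O2-C7 rises to a double bond. C7 now bears O2 and its outer carbon by double bonds in `CC(=C=O)c1ccncc1`, while C5 bears its oxygen and C3 its two hydrogens in `C=C=O`. The geometries come from B3LYP-D3(BJ)/def2-SVP; the barriers, electronic energies in the gas phase, count from the reactant at its lowest located minimum. From M06-2X/def2-TZVP to ωB97M-V/def2-TZVP this step's barrier goes from 48.2 kcal/mol to 48.8 kcal/mol: by +0.6 kcal/mol. The class's own record, 55 steps computed alike: a median move of +0.5 kcal/mol, eight of ten from +0.1 kcal/mol to +1.0 kcal/mol: this step lies inside that span. A small median move, +0.5 kcal/mol: what counts on a next step of this class computed alike is the allowance, 0.5 kcal/mol around the barrier at M06-2X/def2-TZVP with the median added: it held in eight of ten or more of these steps. This step's own sum, 48.7 kcal/mol, misses its barrier at ωB97M-V/def2-TZVP by 0.1 kcal/mol: within the allowance; with nothing added the two barriers lie 0.6 kcal/mol apart; this step is one of the 55 steps counted.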